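`C[C:4]([CH3:2])=[C:1](C)[C:3](C1CC1)=[O:5]`

What does swapping the cyclopropyl group for a 4-cyanophenyl group do to this hydrogen transfer?

One group changes and nothing else: C3 carries a cyclopropyl ring in one member and a 4-cyanophenyl ring in the other. Begin with the drawing of the cyclopropyl member, `C[C:4]([CH3:2])=[C:1](C)[C:3](C1CC1)=[O:5]>>C[C:4](=[CH2:2])/[C:1](C)=[C:3](/C1CC1)[OH:5]`, and set the other reactant, `CC(C)=C(C)C(=O)c1ccc(C#N)cc1`, beside it.

Now read the drawing atom by atom. C4 carries two methyl groups, and C2 is the carbon of one of them. H2 leaves C2 and lands on O5, the carbonyl oxygen on C3. H2-C2 breaks and H2-O5 forms. In the same step, C2-C4 rises to a double bond and C1-C3 rises to a double bond, while C4-C1 drops to a single bond and C3-O5 drops to a single bond. The product carries a hydroxyl group on C3.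

Where does the changed group sit relative to all this? C3 neither gains nor loses a neighbouring atom, and the group stays on it throughout. C3 stands next to O5, the atom that gains H2. C2, the atom that gives H2 up, lies three bonds away from C3, along the chain through C1 and C4.

Two questions are open. How high is the barrier in each member? And what does each transition state look like?

Take the energies to begin with, and one convention for all of them: here the level is ωB97M-V/def2-TZVP//B3LYP-D3(BJ)/def2-SVP in the gas phase, energies are told in electronic energy and a barrier is measured from the reactant at its lowest located minimum, save where something else is named. For the barrier, from the cyclopropyl member to the 4-cyanophenyl member the barrier in electronic energy above the reactant at its lowest located minimum at ωB97M-V/def2-TZVP//B3LYP-D3(BJ)/def2-SVP in the gas phase goes up by 1.6 kcal/mol, from 29.9 kcal/mol to 31.5 kcal/mol.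

Now the transition states, where one definition helps: by bond order is meant the Wiberg bond order in the IAO basis, by charge the IAO charge, at B3LYP-D3(BJ)/def2-SVP. The changed group stands beside O5. The bond to ask about is therefore H2-O5: has it come as far as H2-C2? In the calculation, at the transition state of the cyclopropyl member, H2-C2 and H2-O5 are about equally far along. Turning to the other ring, at the transition state of the 4-cyanophenyl member, H2-C2 and H2-O5 are about equally far along.

Where on the path does each saddle point stand? Here, the transition state is central in both members.

What about the charges on the reacting atoms, and how evenly the bonds change? For these, the two members are about the same in the mean share of their change in bond order that the two forming and breaking bonds have made, the charge on H2, the charge on C2, the charge on O5 and the synchronicity, all at the transition state.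

Then look at where the step ends, at the product with its hydroxyl group. The computed result is that the reaction energy in electronic energy between the reactant and the product, each at its lowest located minimum at ωB97M-V/def2-TZVP//B3LYP-D3(BJ)/def2-SVP in the gas phase for the 4-cyanophenyl member, 10.0 kcal/mol, is lower than that for the cyclopropyl member, 11.6 kcal/mol.

One last look, to set beside the barriers you already have: the barrier in electronic energy above the reactant at its lowest located minimum at B3LYP-D3(BJ)/def2-SVP in the gas phase for the cyclopropyl member, 26.5 kcal/mol, is lower than that for the 4-cyanophenyl member, 27.6 kcal/mol.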